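`n1(ccnc1)CCOc1[n:6][n:8](-[c:5]2[c:1](ccc[cH:2]2)[F:3])[c:9]2c1cc(c[cH:4]2)F`

Both ring systems stay whole on either side of this step, and I start from that. The indazole keeps its ring fluorine, the carbon bonded to N6 keeps its alkoxy chain with the imidazole at the end, and the fluorophenyl ring keeps its fluorine. `n1(ccnc1)CCOc1[n:6][n:8](-[c:5]2[c:1](ccc[cH:2]2)[F:3])[c:9]2c1cc(c[cH:4]2)F` I look for the moving part and find it at once. It is N8-C5, the single bond from the indazole nitrogen to the fluorophenyl carbon. No bond forms or breaks: this is the passage of two joined aromatic rings through a common plane. Next to the axis, C1 bears a fluorine, C2 bears a hydrogen, C9 belongs to a fused ring and N6 is bare. In the flat form C9 lines up with C2, and N6 with C1. I need numbers from one source. OrbMol v2 (a neural network potential) yielded both energies and geometries.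

The forecaster began at the moving bond and reasoned that donation from the nitrogen lone pair into the aryl ring favoured flatness, while the surroundings resisted it. It noted that H4, on the ring carbon next to C9, pointed straight at the aryl ortho position, whereas N6 offered only a lone pair, sterically small but electrostatically negative. In the flat form it saw H2 run into H4 and F3 pressed against the lone pair of N6, and it judged this the worse flat arrangement. It therefore placed the fluorine of the minimum toward the H4 side, or at least well away from N6, with the rings turned enough to balance lost conjugation against the peri contact and the ortho fluorine. It set aside the alkoxy chain and the remote ring fluorine as too distant to matter much. It priced the climb as the hydrogen clash plus the fluorine repulsion, partly offset by regained conjugation and eased by in-plane splaying, and it committed to a modest barrier.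

Now I walk the path in order. I begin with the angle between the rings. The twist of one ring against the other goes from about 50° in the first minimum to 1° at the saddle point and to about 50° in the second minimum. I hold the forecast against that opening value. For the twist at the start the guess was 42°, about 8° too narrow. I look at the contacts next. Where C9 passes C2, H4···H2 closes to 1.76 Å in the transition state. On the edge where N6 faces C1, the closest contact at the saddle point is N6···F3 at 2.55 Å. I check the geometry at the saddle point too. The dihedral angle C9-N8-C5-C1 is 179° in the transition state. Now I test the hinge itself. N8-C5 stays at 1.41 Å throughout. The angle N8-C5-C2 keeps the value 121° from start to end. I note where the numbers get their quality. The potential approximates ωB97M-V with def2-TZVPD. I turn to the energy. Gas-phase electronic energy is meant, counted from the first minimum. I read off a climb of 6.2 kcal/mol to the saddle point. The path was traced from a single initial conformer. I set the forecast beside it. On the barrier the forecaster said 4.5 kcal/mol, which is 1.7 kcal/mol too low. I compare the two ends of the path. The end lies at 0.5 kcal/mol against the start, which counts as level. I mark the limit of this run before I stop. Only this passage was computed, not the one that brings C9 past C1.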